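`C[C:5](=[CH2:1])[C:9]1(N)[CH2:6][CH2:11]1.[H][H]`

In step 1 C11-Ha and C1-Hb form and Hb-Ha and C11-C9 break. What that leaves behind is an open chain where a ring stood, and one molecule where there were two. The reactants are `C=C(C)C1(N)CC1`, with labels `C[C:5](=[CH2:1])[C:9]1(N)[CH2:6][CH2:11]1`, and dihydrogen, `[H][H]`, whose two atoms are named Hb and Ha here but are not labelled in `[H][H]`. The organic reactant holds a three-membered ring. Its substituted corner is C9, which bears an amino group and an isopropenyl group; the two remaining corners are the methylene carbons C6 and C11. Within the isopropenyl group C5 is the carbon attached to C9, and C1 is the terminal methylene carbon doubly bonded to C5; a methyl group completes C5. Set beside the product, the changes can be read bond by bond. The ring bond C11-C9 breaks. C11-Ha forms at the released ring carbon, C1-Hb forms at the terminal methylene carbon, and Hb-Ha breaks. Between these sites C1-C5 drops to a single bond and C9-C5 rises to a double bond. At the saddle point the reacting atoms C11, C9, C5, C1, Hb and Ha form a ring of six atoms.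

Bond orders are Wiberg bond orders in the IAO basis and charges are IAO charges, at B3LYP-D3(BJ)/def2-SVP on the data set's geometries. How far has each of the four bonds come in the one picture that the saddle point offers? The optimised geometry has 1.59 Å for C11-Ha and 1.88 Å for C1-Hb and 0.92 Å for Hb-Ha and 2.18 Å for C11-C9 at the saddle point of step 1. The two bonds that break show an Hb-Ha bond order of 0.59 and a C11-C9 bond order of 0.27. The two that form show a C11-Ha bond order of 0.38 and a C1-Hb bond order of 0.25. And the carbon atoms in between? There the calculation finds a C1-C5 bond order of 1.50 and a C9-C5 bond order of 1.32. These numbers describe a single structure; they say nothing on what lies between it and either side.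

The product of the first step is `CCC(N)=C(C)C`, with labels `C[C:5]([CH3:1])=[C:9](N)[CH2:6][CH3:11]`. The ring is gone. C11 is now the methyl carbon of an ethyl group whose methylene carbon is C6, and that ethyl group is attached to C9. C1 has become one of two methyl groups on C5. C9, which keeps its amino group, is joined to C5 by a double bond that bears four substituents. Which atoms of this open chain take part next?

One atom, one label, from the first structure to the last: that is our bookkeeping. Among like atoms of a molecule the calculations do not say which one carries a label on.

In step 2 H6-Hb forms and C6-H6 and C1-Hb break. In the reactant of the second step H6 is bonded to C6, the methylene carbon next to C9, and Hb is bonded to the methyl carbon C1. The carbons C6, C9, C5 and C1 make up a run of four, with one of these two hydrogens at each terminus of the run. At the saddle point these four carbons and the two hydrogens form a ring of six atoms. In the drawings C6-C9 rises to a double bond, C9-C5 drops to a single bond and C1-C5 rises to a double bond. How far have C6-H6 and C1-Hb come at the saddle point, and how far H6-Hb? The computed geometry has 1.08 Å for H6-Hb and 1.51 Å for C6-H6 and 1.54 Å for C1-Hb at the saddle point of step 2. It carries a C6-H6 bond order of 0.45 and a C1-Hb bond order of 0.45, beside an H6-Hb bond order of 0.43. In the carbon run it shows a C6-C9 bond order of 1.31, a C9-C5 bond order of 1.29 and a C1-C5 bond order of 1.41.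

The products of the second step are `C=C(C)/C(N)=C/C`, with labels `C[C:5](=[CH2:1])/[C:9](N)=[CH:6]/[CH3:11]`, and dihydrogen, `[H][H]`, here `[H][H]`. The organic product has two double bonds with one single bond between them: one joins the methylene carbon C1 to C5, one joins C9 to C6. The amino group stays on C9, and C6 bears the methyl carbon C11. The double bond at C6 is drawn with a defined arrangement of its substituents. One molecule has become two. From the first structure to the last, by the labels: C11-Ha and H6-Hb are there at the end and were not at the start; Hb-Ha, C11-C9 and C6-H6 were there at the start and are not at the end; C1-Hb forms and breaks again on the way.

How do the heights of these five stationary structures line up when the two steps are laid end to end? The energies are electronic energies, without zero-point or thermal corrections; the level is B3LYP-D3/TZVP, the medium the gas phase; a barrier counts from the side before its step, each molecule optimised on its own. A trained classifier tied each saddle point to its reaction in the RGD1 data set, which reports no path followed from any of them at a DFT level; the energies, at B3LYP-D3/TZVP, are the set's own; bond orders and charges are ours, at B3LYP-D3(BJ)/def2-SVP on its geometries. No number here says that a molecule would take this road. Each step stands in the data set as an entry of its own, and we have laid them end to end: one entry's product is the next entry's reactant, and its energies in the two entries agree within 0.05 kcal/mol. The profile in kcal/mol, heights counted from the starting molecules: step 1, a barrier of 45.4 to a saddle point at 45.4, product at -48.4; step 2, a barrier of 80.4 to a saddle point at 32.0, products at -16.0. On the two barriers: judged by electronic energy, step 2 is the slowest step of this chain: its barrier, 80.4 kcal/mol, is the largest, and it is also the largest rise to any later saddle point. The slowest step of this chain is not its highest point: step 2 has the largest barrier, and the highest point is the saddle point of step 1. As to where this road stops, the end of this chain lies 16.0 kcal/mol below the starting molecules. Of the two saddle points, the highest point of this chain is the saddle point of step 1, 45.4 kcal/mol above the starting molecules. The bookkeeping for the saddle point of step 2 is this: step 2's barrier, 80.4 kcal/mol, is counted from the product of step 1, which lies 48.4 kcal/mol below the starting molecules: so the saddle point of step 2 lies 32.0 kcal/mol above the starting molecules.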